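`CCC[C@H](C)[CH:6]=[O+:7][BH-:8](C)C`

Two methyl groups and a hydrogen, H8, sit on the boron B8 of the reactant `CCC[C@H](C)[CH:6]=[O+:7][BH-:8](C)C`, and the carbon C6 carries one hydrogen of its own and is bonded to a carbon bearing a methyl and a propyl group; the product is `CCC[C@H](C)[CH2:6][O:7][B:8](C)C`. The step drawn here, read from left to right, is a hydride shift from boron to carbon in the Lewis adduct of a borane and a carbonyl compound. The reactant is an aldehyde whose oxygen O7 is bound to the boron of dimethylborane. C6 and O7 are joined by a double bond, O7 bears a formal positive charge, and B8, with its four substituents, bears a formal negative charge. The product is a neutral alkoxydimethylborane, drawn with formal charges on neither O7 nor B8. The new bond on the product side is C6-H8, and the bond that is gone is B8-H8, as H8 passes from boron to carbon. C6-O7 drops to a single bond. C6 is now a methylene carbon holding the former H8 and its original hydrogen, placed between the branched carbon and O7. O7 has two single bonds, one to C6 and one to B8. B8 has three substituents: O7 and the two methyl groups. Electronic energies in the gas phase are used throughout; reaction energies are differences between the reactant and the product, each at its lowest located minimum; both levels are run on one set of geometries, from B3LYP-D3(BJ)/def2-SVP. At M06-2X/def2-TZVP this step's reaction energy is -46.2 kcal/mol; at ωB97M-V/def2-TZVP it is -43.9 kcal/mol: the reaction energy shifts by +2.3 kcal/mol. Within the class, over 253 counted steps, the shift has its median at +2.2 kcal/mol; +1.8 kcal/mol to +2.6 kcal/mol holds eight of ten; among those counted, this step lies inside that span. Given a further step of the class, the class's rule gives its reaction energy at ωB97M-V/def2-TZVP as the one at M06-2X/def2-TZVP plus 2.2 kcal/mol, allowing 0.4 kcal/mol, that span's farthest reach from its median; such a margin covers the move from one level to the other and says nothing of the error left at the second. Worked on this step, -46.2 kcal/mol plus 2.2 kcal/mol makes -44.0 kcal/mol; at ωB97M-V/def2-TZVP the calculation gives -43.9 kcal/mol, a gap of 0.1 kcal/mol, inside the margin.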